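`O=[S:1]1(=O)[CH2:6][CH:5]=[C:8](C(F)(F)F)[C@H:2]1c1ccccc1`

Bonds to break: C6-S1 and C2-S1, in `O=[S:1]1(=O)[CH2:6][CH:5]=[C:8](C(F)(F)F)[C@H:2]1c1ccccc1>>O=[S:1]=O.FC(F)(F)/[C:8]([CH:5]=[CH2:6])=[CH:2]\c1ccccc1`. Nothing in the drawing joins atoms that were apart, so the list of new bonds between separate atoms stays empty. What changes among the carbons is this: C6-C5 rises to a double bond, C8-C2 rises to a double bond, and C5-C8 drops to a single bond. The ring as drawn has five atoms, S1, C2, C8, C5 and C6, with the trifluoromethyl group on C8 and the phenyl group on C2. S1 leaves with its two oxygens as `O=S=O`, and C6, C5, C8 and C2 remain as the chain of the diene `C=C/C(=C/c1ccccc1)C(F)(F)F`.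

As drawn, from left to right, this step is a cheletropic loss of sulfur dioxide from a 3-sulfolene to a diene.

Note to self on the setup: the saddle point and the minima on both sides were optimised at B3LYP-D3(BJ)/def2-SVP, and every other level below is a single point on those geometries. Things to pin down: how high is the barrier, what does the reaction cost, and how far from the starting number does each single point land?

For the bookkeeping, energies are given in electronic energy at B3LYP-D3(BJ)/def2-SVP in the gas phase, unless something else is named, and a barrier is counted from the reactant at its lowest located minimum. Starting from the level of the geometries, the calculation gives a barrier in electronic energy above the reactant at its lowest located minimum at B3LYP-D3(BJ)/def2-SVP in the gas phase that comes to 18.5 kcal/mol. The two sides of the step are separated by a 10.3 kcal/mol reaction energy in electronic energy between the separate, relaxed molecules of the two sides at B3LYP-D3(BJ)/def2-SVP in the gas phase.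

Next, another functional on the same basis set. Here the step shows a barrier in electronic energy above the reactant at its lowest located minimum at PBE0-D3(BJ)/def2-SVP//B3LYP-D3(BJ)/def2-SVP in the gas phase that comes to 26.1 kcal/mol. Alongside it comes a 21.7 kcal/mol reaction energy in electronic energy between the separate, relaxed molecules of the two sides at PBE0-D3(BJ)/def2-SVP//B3LYP-D3(BJ)/def2-SVP in the gas phase. And the distance from the starting barrier? Set against B3LYP-D3(BJ)/def2-SVP, PBE0-D3(BJ)/def2-SVP//B3LYP-D3(BJ)/def2-SVP raises the barrier, counted from the reactant at its lowest located minimum, by 7.6 kcal/mol, both in electronic energy in the gas phase.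

Now one functional on two basis sets, taken one after the other. With the first basis set, on the same geometries, the step shows a barrier in electronic energy above the reactant at its lowest located minimum at ωB97X-D/6-311+G(d,p)//B3LYP-D3(BJ)/def2-SVP in the gas phase that comes to 28.2 kcal/mol. For the two sides, write down a 14.9 kcal/mol reaction energy in electronic energy between the separate, relaxed molecules of the two sides at ωB97X-D/6-311+G(d,p)//B3LYP-D3(BJ)/def2-SVP in the gas phase. What is the shift here? Set against B3LYP-D3(BJ)/def2-SVP, ωB97X-D/6-311+G(d,p)//B3LYP-D3(BJ)/def2-SVP raises the barrier, counted from the reactant at its lowest located minimum, by 9.6 kcal/mol, both in electronic energy in the gas phase.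

Same functional, second basis set: the computed value is a barrier in electronic energy above the reactant at its lowest located minimum at ωB97X-D/def2-TZVP//B3LYP-D3(BJ)/def2-SVP in the gas phase that comes to 32.3 kcal/mol. The reaction side of the ledger holds a 19.2 kcal/mol reaction energy in electronic energy between the separate, relaxed molecules of the two sides at ωB97X-D/def2-TZVP//B3LYP-D3(BJ)/def2-SVP in the gas phase. Again the shift: set against B3LYP-D3(BJ)/def2-SVP, ωB97X-D/def2-TZVP//B3LYP-D3(BJ)/def2-SVP raises the barrier, counted from the reactant at its lowest located minimum, by 13.8 kcal/mol, both in electronic energy in the gas phase.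

One functional remains, on the basis set of the last single point. For this one my notes get a barrier in electronic energy above the reactant at its lowest located minimum at ωB97M-V/def2-TZVP//B3LYP-D3(BJ)/def2-SVP in the gas phase that comes to 32.4 kcal/mol. Its entry for the two sides is a 19.5 kcal/mol reaction energy in electronic energy between the separate, relaxed molecules of the two sides at ωB97M-V/def2-TZVP//B3LYP-D3(BJ)/def2-SVP in the gas phase. Last shift to note down: set against B3LYP-D3(BJ)/def2-SVP, ωB97M-V/def2-TZVP//B3LYP-D3(BJ)/def2-SVP raises the barrier, counted from the reactant at its lowest located minimum, by 13.8 kcal/mol, both in electronic energy in the gas phase.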